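A forecaster working blind could see the drawn structures, the bonds that change, the level and the medium. It could see no number of the calculation. The step as drawn is `[C@H]1(C=C[C@H](C[NH2+:7][C@@](C)([O-:9])SCC)O1)c1c[nH]cn1.[nH:8]1cccc[c:3]1=[O:2]>>C([NH:7][C@@](C)([OH:9])SCC)[C@H]1C=C[C@H](O1)c1nc[nH]c1.[OH:2][c:3]1cccc[n:8]1`.

On the left stands the substrate. O9 and N7 sit on one carbon, which also bears a methyl group and a sulfur carrying an ethyl group. O9 has a negative formal charge, and N7 has a positive one and carries H7. A methylene group links N7 to a five-membered ring that holds one oxygen and one carbon-carbon double bond, and that ring bears an imidazole ring. Beside the substrate lies the pyridone, a six-membered ring with H8 on N8 and the carbonyl oxygen O2 on C3. Four bonds change as drawn: O9-H8 and H7-O2 form, while N7-H7 and N8-H8 break. On the right, both charges are gone and the pyridone ring carries a hydroxyl group on C3. The change drawn is a proton relay via 2-pyridone that turns a zwitterionic tetrahedral adduct into the neutral one.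

The forecaster reasoned that the separated charges of the substrate would be very poorly stabilised in the gas phase. It argued that O9 was far more basic than N8 was acidic. It thought that the nitrogen N7 would give up its proton fairly easily. The forecaster concluded that the whole step should be strongly exothermic. The barrier should be shallow because little movement of heavy atoms would be needed, and because the cyclic network of weak contacts would be in place. The forecaster reasoned that the transfer of H7 should be early to moderately advanced at the saddle point. The forecaster expected N7-H7 to be stretched only modestly there. It expected H7-O2 to be long.

Behind geometries and energies stands OrbMol v2 (a neural network potential). Numbers mean gas-phase electronic energy, counted from the reactant-side minimum; in that minimum the molecules form one complex.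

For the height of the climb, the computation finds a 4.5 kcal/mol barrier. The blind guess of 3.0 kcal/mol for the barrier was 1.5 kcal/mol too low. The step as a whole has a reaction energy of -6.4 kcal/mol from start to end of the path, where the products remain together as one complex. Just one starting conformer and arrangement of the partners was followed.

Take H8 next, the proton drawn on N8 on the left and on O9 on the right. It sits on N8 with N8-H8 at 1.07 Å at the reactant end. Its two bonds at the transition state come out as N8-H8 measuring 1.25 Å at the saddle point and O9-H8 measuring 1.23 Å at the saddle point. On the right, O9 carries this proton with an O9-H8 distance of 0.99 Å at the end of the path. GFN2-xTB provided the Wiberg bond orders. On that scale H8 shows a bond order of 0.47 for N8-H8 at the saddle and a bond order of 0.41 for O9-H8. The carbonyl bond of the pyridone has a bond order of 1.43 for O2-C3.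

H7 is the other proton, drawn on N7 on the left and on O2 on the right. Its two bonds carry a bond order of 0.70 for N7-H7 and a bond order of 0.18 for H7-O2. On the right, O2 holds this proton with H7-O2 at 0.99 Å at the product end. On the left, H7 sits on N7 with N7-H7 of length 1.04 Å at the path's reactant end. The nitrogen side of the saddle point shows N7-H7 of length 1.10 Å in the transition structure. The forecast of 1.17 Å for N7-H7 proved 0.07 Å too long. The oxygen side shows an H7-O2 length of 1.50 Å at the saddle. The forecast of 1.35 Å for H7-O2 ended up 0.15 Å too short. The potential approximates ωB97M-V in def2-TZVPD. A fit to DFT on steps of this kind lowered the energy of the saddle point by three tenths of a kcal/mol. Electronic energies include no zero-point energy, while a hydrogen moves in this step.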